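The step as drawn is `C[CH:6]=[CH2:2].C[C:7](O)([OH:8])[CH2:5]O>>C[C:7](O)=[O:8].C[CH:6]([CH3:2])[CH2:5]O`. A methyl group sits on C6 of the alkene, and C2 at the other end of the double bond is a methylene end with two hydrogens. The steps of its class are taken from two public data sets and computed anew: those in which the same pattern of bonds between the same elements forms, breaks and changes in order.

The alkene is propene, `C=CC`. Its partner, `C[C:7](O)([OH:8])[CH2:5]O`, is a triol with three carbons in its chain. The central carbon C7 carries a methyl group, two hydroxy groups and the methylene carbon C5, and it has no hydrogen of its own. One of the two hydroxy groups on C7 is O8 with its hydrogen H8. The other stays on C7 throughout. C5 bears the third hydroxy group and two hydrogens. All the molecules in the step are open-chain and uncharged.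

Two bonds break, both in the triol: H8-O8 and C5-C7. Two bonds form, both at the alkene carbons: C2-H8 and C6-C5. C7-O8 rises to a double bond, and C6-C2 drops to a single bond. So H8 passes from O8 to the methylene end C2, and the carbon C5, with its hydroxy group, passes from C7 to the methyl-bearing carbon C6. At the saddle point the reacting atoms H8, C2, C6, C5, C7 and O8 form a ring of six atoms.

One product is acetic acid, `C[C:7](=[O:8])O`, in which C7 now bears the double-bonded O8. The other is the saturated alcohol `C[CH:6]([CH3:2])[CH2:5]O`, in which C2 is now a methyl group and C6 now bears C5.

The geometries come from B3LYP-D3(BJ)/def2-SVP; the barriers, electronic energies in the gas phase, count from the separated molecules. -0.7 kcal/mol: by so much this step's barrier moves from M06-2X/def2-TZVP, 85.3 kcal/mol, to ωB97M-V/def2-TZVP, 84.6 kcal/mol. Of its class 68 steps are computed alike: for them that move has a median of -0.3 kcal/mol, and eight of ten lie between -1.1 kcal/mol and +1.4 kcal/mol: this step lies inside that span. A small median move, -0.3 kcal/mol: what counts on a next step of this class computed alike is the allowance, 1.7 kcal/mol around the barrier at M06-2X/def2-TZVP with the median added: it held in eight of ten or more of these steps. On this step itself 85.3 kcal/mol with the median added gives 85.0 kcal/mol, 0.4 kcal/mol from the 84.6 kcal/mol at ωB97M-V/def2-TZVP: within that allowance; without the median added the miss is 0.7 kcal/mol; this step is itself among the 68 steps counted.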